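Reading `O=[S:7](C(F)F)C(F)F.Fc1c(F)c(F)c([C:2](=[O:5])[O:9][OH:1])c(F)c1F>>O=[S:7](C(F)F)(C(F)F)=[O:1].Fc1c(F)c(F)c([C:2]([OH:5])=[O:9])c(F)c1F` for its bonds: S7-O1 and H1-O5 form, while O1-O9 and O1-H1 break. C2-O5 drops to a single bond and O9-C2 rises to a double bond. O1 passes from the peracid to S7, and H1 moves over to O5 on the acid. S7 keeps its two difluoromethyl groups, and the benzene ring keeps its five fluorines.

The step drawn here, read from left to right, is an oxidation of a sulfoxide to a sulfone by a peracid. The barrier is computed for the neutral sulfoxide and the neutral peracid in the gas phase, so it gives no rate, and this step alone does not show how a sulfoxide compares with its sulfide.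

Questions for later me: what number do I write down as the barrier of this one saddle point? How far does it move from one kind of energy to the next? How far does it move between levels on the same geometries?

Convention for these notes: what follows is electronic energy at ωB97M-V/def2-TZVP on geometries from B3LYP-D3(BJ)/def2-SVP in the gas phase, with each barrier counted from the separated molecules, wherever nothing else is named. The sulfoxide and the peracid meet a 24.3 kcal/mol barrier in electronic energy above the separated molecules at ωB97M-V/def2-TZVP//B3LYP-D3(BJ)/def2-SVP in the gas phase.

Now the kinds of energy, one at a time, starting from that bare number. The same saddle point carries a 24.0 kcal/mol barrier in electronic energy with zero-point energy above the separated molecules at ωB97M-V/def2-TZVP//B3LYP-D3(BJ)/def2-SVP in the gas phase. Next on the list comes a 24.1 kcal/mol barrier in enthalpy above the separated molecules at ωB97M-V/def2-TZVP//B3LYP-D3(BJ)/def2-SVP in the gas phase. Thermal terms then bring in a 34.6 kcal/mol barrier in free energy (harmonic, 1 atm) above the separated molecules at ωB97M-V/def2-TZVP//B3LYP-D3(BJ)/def2-SVP in the gas phase. Changing the treatment of the vibrations leads to a 37.5 kcal/mol barrier in free energy (low modes after Grimme, 1 atm) above the separated molecules at ωB97M-V/def2-TZVP//B3LYP-D3(BJ)/def2-SVP in the gas phase.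

One more choice remains. The standard state of a free energy for dissolved species is the reference concentration at which every species is counted, a fixed molarity in place of a fixed gas pressure. On that footing the calculation has a 32.7 kcal/mol barrier in free energy (harmonic, 1 M) above the separated molecules at ωB97M-V/def2-TZVP//B3LYP-D3(BJ)/def2-SVP in the gas phase. The companion value for this saddle point is a 35.6 kcal/mol barrier in free energy (low modes after Grimme, 1 M) above the separated molecules at ωB97M-V/def2-TZVP//B3LYP-D3(BJ)/def2-SVP in the gas phase.

On to the level of theory, with the structures left untouched. With the saddle point and the minima on both sides kept as optimised at B3LYP-D3(BJ)/def2-SVP, the barrier in electronic energy above the separated molecules in the gas phase comes to 10.4 kcal/mol at B3LYP-D3(BJ)/def2-SVP, 12.7 kcal/mol at B3LYP-D3(BJ)/def2-TZVP, 27.9 kcal/mol at M06-2X/def2-TZVP, 15.7 kcal/mol at PBE0-D3(BJ)/def2-TZVP and 24.3 kcal/mol at ωB97M-V/def2-TZVP. Each value can also be read as a shift from the level of the geometry. Staying with the same functional, in electronic energy in the gas phase, the change from B3LYP-D3(BJ)/def2-SVP to B3LYP-D3(BJ)/def2-TZVP//B3LYP-D3(BJ)/def2-SVP raises the barrier, counted from the separated molecules, by 2.3 kcal/mol. Swapping the functional as well, in electronic energy in the gas phase, the change from B3LYP-D3(BJ)/def2-SVP to M06-2X/def2-TZVP//B3LYP-D3(BJ)/def2-SVP raises the barrier, counted from the separated molecules, by 17.5 kcal/mol. For the remaining swap, in electronic energy in the gas phase, the change from B3LYP-D3(BJ)/def2-SVP to PBE0-D3(BJ)/def2-TZVP//B3LYP-D3(BJ)/def2-SVP raises the barrier, counted from the separated molecules, by 5.3 kcal/mol.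

Last note: where the step leads. The step has a -54.4 kcal/mol reaction energy in electronic energy between the minima at the two ends of the path at B3LYP-D3(BJ)/def2-SVP in the gas phase. It also has a -68.7 kcal/mol reaction energy in electronic energy between the minima at the two ends of the path at ωB97M-V/def2-TZVP//B3LYP-D3(BJ)/def2-SVP in the gas phase.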